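`N#Cc1ccc([C:2]#[N+:4][S-:6])cc1.C[C:1]#[C:8]Br`

Bonds to track, by label: C2-C8, S6-C1, C2-N4 and C8-C1, all in this reaction: `N#Cc1ccc([C:2]#[N+:4][S-:6])cc1.C[C:1]#[C:8]Br>>C[c:1]1[s:6][n:4][c:2](-c2ccc(C#N)cc2)[c:8]1Br`.

As drawn, from left to right, this step is a 1,3-dipolar cycloaddition of a nitrile sulfide to an alkyne.

Left partner, for my own memory. The nitrile sulfide is a chain of three atoms, C2, N4 and S6, with C2 triple-bonded to N4 and N4 single-bonded to S6. As drawn, N4 carries the positive formal charge and S6 the negative one. C2 carries a benzene ring, and that ring has a cyano group para to C2. This cyano group has no labels and looks the same on both sides of the arrow.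

The other partner is an alkyne: C1 and C8 are joined by a triple bond, C1 bears a methyl group and C8 bears the bromine.

Now the pairing of the ends. C2-C8 forms, joining the carbon end of the chain to the alkyne carbon with the bromine. S6-C1 forms, joining the sulfur end to the alkyne carbon with the methyl group. That makes two bonds that form, one at each end of the chain. C2-N4 and C8-C1 are each drawn as triple bonds on the left, and each stands inside a ring on the right. No bond on the list breaks, and no atom leaves: every atom of both partners ends up in the one product.

What is new in the product is a five-membered ring of C1, S6, N4, C2 and C8. In it C2 bears the aryl group, C8 the bromine and C1 the methyl group, and the formal charges of the chain are gone.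

Both barriers count from the separated molecules, at B3LYP-D3(BJ)/def2-SVP in the gas phase, with geometries and harmonic frequencies of that level; in this class two molecules meet at the saddle point. Added here is the change in zero-point energy, the energy that a molecule's vibrations keep even at absolute zero. This reaction's barrier: 9.0 kcal/mol in electronic energy, 9.4 kcal/mol with zero-point energy; the correction is +0.4 kcal/mol. 337 reactions of the class are counted: their median correction is +0.5 kcal/mol, and four of five run from +0.3 kcal/mol to +0.8 kcal/mol. A margin of 0.3 kcal/mol around the electronic barrier plus 0.5 kcal/mol took in at least four in five of these reactions: keep it for a further reaction. 9.0 kcal/mol plus 0.5 kcal/mol makes 9.5 kcal/mol; computed: 9.4 kcal/mol; the gap, 0.1 kcal/mol, lies inside the margin.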